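Two bonds have to be broken in `C[Si](C)(C)O[C:6]1=[C:2](Cl)[CH2:3][O:7][C:1](=O)[CH2:8]1>>C[Si](C)(C)O[C:6]([C:2](Cl)=[CH2:3])=[CH2:8].O=[C:1]=[O:7]`: C8-C1 and C3-O7. The step drawn here, read from left to right, is a retro-hetero-Diels-Alder loss of carbon dioxide from a 3,6-dihydro-2-pyranone to a diene.

What is the reactant? It is a six-membered ring of five carbon atoms and one oxygen atom, O7, read round as C1, O7, C3, C2, C6, C8. C1 is the carbonyl carbon of the ester group: it bears a doubly bonded oxygen outside the ring and is joined to O7 and C8. C3 and C8 are methylene carbons, each with two hydrogens. The one carbon-carbon double bond of the ring lies between C2 and C6.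

What do the reacting atoms bear? C2 bears a chlorine atom. C6 bears the trimethylsilyloxy group, attached through its oxygen. Neither of these two substituents is lost in the step.

How do the two broken bonds lie in the ring? C1 and O7 are neighbours, and the bonds C8-C1 and C3-O7 flank the bond between them. C1 and O7 leave the ring as one unit, with the carbonyl oxygen on C1.

What happens to the remaining bonds? C8-C6 rises to a double bond, and so does C2-C3. C6-C2 drops to a single bond. O7-C1 rises to a double bond.

What is new in the products? The ring is gone. The diene is an open chain of four carbons with methylene ends at C3 and C8, and carbon dioxide has C1 between two doubly bonded oxygens.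

Gas phase, electronic energies, barriers from the reactant at its lowest located minimum; the geometries come from B3LYP-D3(BJ)/def2-SVP. At M06-2X/def2-TZVP this step's barrier is 39.9 kcal/mol, at ωB97M-V/def2-TZVP 37.1 kcal/mol: a move by -2.8 kcal/mol. In its class, 476 steps computed alike, the same change comes to -1.4 kcal/mol in the median and to between -1.8 kcal/mol and -0.9 kcal/mol in eight of ten: this step lies under the lower end of that span. What to allow for on a next step of this class computed alike: 0.5 kcal/mol around the barrier at M06-2X/def2-TZVP with the class's median added, as in eight of ten or more of these steps. On this step itself 39.9 kcal/mol with the median added gives 38.5 kcal/mol, 1.4 kcal/mol from the 37.1 kcal/mol at ωB97M-V/def2-TZVP: outside that allowance.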